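`CC[N-:9]/[N+:3](C)=[N:1]/C.FC(F)(F)[C:7]#[CH:8]>>CC[N:9]1[N:3](C)[N:1](C)[C:7](C(F)(F)F)=[CH:8]1`

`CC[N-:9]/[N+:3](C)=[N:1]/C.Br[C:7]#[CH:8]>>CC[N:9]1[N:3](C)[N:1](C)[C:7](Br)=[CH:8]1`

Each of the two reactions drawn here, read from left to right, is a 1,3-dipolar cycloaddition of an azimine to an alkyne.

The azimine is the same in the trifluoromethyl member and the bromo member: a chain of three nitrogens, N9, N3 and N1. N9 carries an ethyl group and the negative charge, N3 carries a methyl group and the positive charge, and N1 carries a methyl group and is drawn with a double bond to N3. The alkyne core is shared as well: a triple bond C7-C8, with C8 a terminal carbon holding its hydrogen. The drawing reads the same way for each member. Two new bonds form, N1-C7 and N9-C8, so the ends of the nitrogen chain close onto the two alkyne carbons. No two atoms come apart, so nothing breaks outright. N1-N3 drops to a single bond, and C7-C8 drops from a triple to a double bond. The one thing changed is the group on C7: a trifluoromethyl group in the trifluoromethyl member, a bromine atom in the bromo member. It sits directly on a reacting carbon, the one that takes the new bond to N1, and it stays there in the product. Each product is a neutral five-membered ring of N9, N3, N1, C7 and C8, with a double bond C7-C8 and the ethyl and methyl groups still on their nitrogens.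

Which barrier is the lower is said only for gaps over 1.0 kcal/mol; the energies at both levels rest on the geometries optimised at B3LYP-D3(BJ)/def2-SVP; both members' barriers are counted from the separated molecules; every barrier below is an electronic energy in the gas phase.

At B3LYP/def2-SVP one finds a barrier of 22.2 kcal/mol for the trifluoromethyl member and of 28.0 kcal/mol for the bromo member; between the two lies a gap of 5.8 kcal/mol, the trifluoromethyl member being the lower.

At B3LYP-D3(BJ)/def2-SVP, the trifluoromethyl member has a barrier of 14.0 kcal/mol and the bromo member one of 19.7 kcal/mol; between the two lies a gap of 5.7 kcal/mol, the trifluoromethyl member being the lower.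

The trifluoromethyl member's barrier moves by -8.2 kcal/mol from B3LYP/def2-SVP to B3LYP-D3(BJ)/def2-SVP, the bromo member's by -8.3 kcal/mol; the bromo member's barrier less the trifluoromethyl member's makes a gap of +5.8 kcal/mol before the change and of +5.7 kcal/mol after, a move of 0.1 kcal/mol.

Taking the counted pairs of the class together, 354 pairs of 297 reactions, a single barrier moves by a median of 8.6 kcal/mol, the gap of a pair by a median of 0.4 kcal/mol, signs left aside; eight of ten gaps stay within 0.8 kcal/mol; of the 214 pairs whose gap is called at B3LYP/def2-SVP, the order at B3LYP-D3(BJ)/def2-SVP is the same in 196, the reverse in 2 and too close to call in 16; this pair is one of those counted.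

With a further pair of the class in view, the estimate of the gap at B3LYP-D3(BJ)/def2-SVP is the gap at B3LYP/def2-SVP, to within 0.8 kcal/mol in eight cases of ten; a single barrier is another matter: its median move, 8.6 kcal/mol, is at least twice the gap's, 0.4 kcal/mol; what is counted is what the change of level does to a pair's gap, not the error of either level.

Worked on this pair: a move of 0.1 kcal/mol, within the allowance of 0.8 kcal/mol; and the order stands: the lower barrier is the trifluoromethyl member's at B3LYP/def2-SVP and at B3LYP-D3(BJ)/def2-SVP.

How often such an estimate holds was counted on some computed cases of the class; for further cases it may hold less often.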